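Where on its path does the saddle point of the step `FC(F)(F)O[C@H:3]1[CH2:4][C:9](c2ccccc2)=[N:5]1>>FC(F)(F)O/[CH:3]=[N:5]/[C:9](c1ccccc1)=[CH2:4]` lie, and how does that stand among the steps of its class?

The bond to be broken is C4-C3; C4-C9 rises to a double bond, N5-C3 rises to a double bond, and C9-N5 drops to a single bond. As drawn, from left to right, this step is a four-electron ring opening of a 1-azetine.

The reactant holds a four-membered ring with one carbon-nitrogen double bond in it. Its ring atoms, in order, are C3, C4, C9 and N5, and the drawn double bond joins C9 to N5. C3 bears a hydrogen and the trifluoromethoxy group, attached through its oxygen, and it closes the ring by its single bond to N5. It is drawn as a stereocentre. C4 is the methylene group of the ring, with two hydrogens, and it stands between C3 and C9. C9 bears the phenyl group. N5 carries no substituent; its two neighbours are C9 and C3.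

The product is an open chain built from the same atoms, and the order along it is C3, N5, C9, C4. With C4-C3 broken, C3 and C4 are the two ends of that chain. C3 is now a carbon of a carbon-nitrogen double bond, still bearing its hydrogen and the trifluoromethoxy group, and it is no longer a stereocentre. N5 stands inside the chain, doubly bonded to C3 and singly bonded to C9. C9 still bears the phenyl group and is doubly bonded to C4, which is now a terminal methylene group. Every bond that changes lies among C3, C4, C9 and N5, and the bonds within the phenyl and trifluoromethoxy groups stay as drawn. The breaking bond C4-C3 has the trifluoromethoxy group at its C3 end, and its C4 end is attached to C9, the carbon that bears the phenyl group.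

A bond's progress is the share made of its change in Wiberg bond order from end to end of the path; the energies, electronic, in the gas phase, at B3LYP-D3(BJ)/def2-SVP, count from the minimum at the reactant end of the path. The barrier comes to 26.3 kcal/mol, the reaction energy to -7.6 kcal/mol. At the saddle point C4-C3 measures 2.08 Å (bond order 0.54). The 284 steps of its class, computed alike, have a median of 46% for how far the breaking bond has come at the saddle point, and eight of ten lie between 44% and 50%; here it is 47%: this step lies inside that span. These steps split at their median reaction energy, -6.2 kcal/mol: the more downhill half has its saddle points at a median of 45%, the other half at 47%: in this class the bonds have come less far at the saddle points of the more downhill steps; this step is of the more downhill half. Three classes computed alike, in the order of their median reaction energies, each with that median and with the median of how far the bonds have come at its saddle points: a diimide reduction of an alkene, 222 steps: -71.4 kcal/mol, 21%; a 1,3-dipolar cycloaddition of a sulfine (a thiocarbonyl oxide) to an alkene, 299 steps: -30.6 kcal/mol, 37%; this step's class, 284 steps: -6.2 kcal/mol, 46%. Eight of ten or more of the steps of this step's class keep within 4 points of its median; allow for as much on a next step of the class; less far the more downhill that next step is. At the more reliable ωB97M-V/def2-TZVP the median reaction energy for the 1,3-dipolar cycloaddition of a sulfine to an alkene would be about -27 kcal/mol in place of -30.6 kcal/mol.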